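Two bonds have to be made and two broken in `C[S@:3](=O)c1ccc(OC(F)(F)F)cc1.C[C:9](=[O:2])[O:1][OH:5]>>C[S@:3](=O)(c1ccc(OC(F)(F)F)cc1)=[O:5].C[C:9]([OH:2])=[O:1]`: S3-O5 and H5-O2 form, O5-H5 and O5-O1 break. As drawn, from left to right, this step is an oxidation of a sulfoxide to a sulfone by a peracid.

Start with the sulfur partner. S3 carries a methyl group, one oxygen and a benzene ring, and the ring has a trifluoromethoxy group para to S3. All of that stands unchanged on both sides of the drawing, and the one new neighbour of S3 is O5.

Now the peracid. Its chain runs from C9 through O1 to O5, and O5 carries H5. C9 also holds a methyl group and, by a double bond, O2. O5 is the oxygen that ends up on S3. It gives up both O1 and H5 to get there. H5 ends up on O2, an oxygen of the same molecule that gave it up. On the acid side, C9-O2 drops to a single bond and O1-C9 rises to a double bond. Start and finish are all the drawing gives; the sequence of these changes and the height of the climb are open.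

For the numbers, energies are given in electronic energy at B3LYP-D3(BJ)/def2-SVP in the gas phase, unless something else is named, and a barrier is counted from the complex of the two partners. Charges are IAO charges and bond orders are Wiberg bond orders in the IAO basis.

Where does the transition state lie? The transition state comes at 42% of the stretch of the path in which the bonds change. How far have the four bonds moved there? The four forming and breaking bonds have made 25% of their change in bond order at the transition state, on average: by that measure (under 40% early, over 60% late) it is early; where it lies on the way, in per cent of the stretch, is another measure. How high is this saddle point? The calculation gives a barrier in electronic energy above the complex of the two partners at B3LYP-D3(BJ)/def2-SVP in the gas phase that comes to 15.9 kcal/mol. Beside it stands a barrier in electronic energy above the complex of the two partners at ωB97M-V/def2-TZVP//B3LYP-D3(BJ)/def2-SVP in the gas phase that comes to 24.7 kcal/mol.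

Now the atom to look at is O5, between S3 and O1. At 51% of the stretch of the path in which the bonds change the electronic energy at B3LYP-D3(BJ)/def2-SVP in the gas phase is 15.3 kcal/mol above the complex of the two partners, with S3-O5 at 2.01 Å (bond order 0.43), H5-O2 at 1.63 Å (0.16), O5-H5 at 1.02 Å (0.70), O5-O1 at 1.89 Å (0.41).

Does O5 let go of O1 or of H5 sooner? Along the path O5-O1 changes before O5-H5. Do S3-O5 and H5-O2 change together or one after the other? Along the path S3-O5 changes before H5-O2. And where does S3-O5 stand against O5-O1? Along the path S3-O5 lags behind O5-O1. Along the path the bonds change in one stage.

What of H5, passing between two oxygens: do its two bonds keep pace? Along the path H5-O2 and O5-H5 change together. Where on the path does that hydrogen make its move? O5-H5 is half changed at 86% of the stretch of the path in which the bonds change.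

Then H5, between O5 and O2, is the atom to look at. At 98% of the stretch of the path in which the bonds change the electronic energy at B3LYP-D3(BJ)/def2-SVP in the gas phase is 23.8 kcal/mol below the complex of the two partners, with S3-O5 at 1.65 Å (bond order 0.98), H5-O2 at 1.02 Å (0.68), O5-H5 at 1.58 Å (0.17), O5-O1 at 2.27 Å (0.03). The point at 98% of that stretch is not the path's end: its energy stands 37.5 kcal/mol above the minimum at the product end of the path. In the calculation the step has a reaction energy of -61.3 kcal/mol in electronic energy between the minima at the two ends of the path at B3LYP-D3(BJ)/def2-SVP in the gas phase. The def2-SVP basis is too small for the bonds of oxidised sulfur. B3LYP-D3(BJ)/def2-SVP puts this step's reaction energy too high: on the same geometries ωB97M-V/def2-TZVP gives -75.9 kcal/mol.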